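`N#C[C:4]#[N+:6][O-:5].C/[CH:2]=[CH:9]\CO>>C[C@@H:2]1[O:5][N:6]=[C:4](C#N)[C@@H:9]1CO`

`N#C[C:4]#[N+:6][O-:5].C/[CH:2]=[CH:9]\C#N>>C[C@@H:2]1[O:5][N:6]=[C:4](C#N)[C@@H:9]1C#N`

The two reactions drawn here belong to one class: read from left to right, each is a 1,3-dipolar cycloaddition of a nitrile oxide to an alkene.

One change between the two structures: the group on C9 of the alkene is hydroxymethyl in the hydroxymethyl member and cyano in the cyano member. Nothing else in the drawings differs. The nitrile oxide is the same molecule in both: C4 is triply bonded to N6, N6 carries the formal plus charge, O5 carries the formal minus charge, and C4 also bears a cyano group. Each alkene has a methyl group on C2 and the varied group on C9, drawn cis across the double bond.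

Same bond changes in both members. Two bonds form, C4-C9 and O5-C2, and no bond breaks outright. C9-C2 drops to a single bond, C4-N6 drops to a double bond, and the formal charges on N6 and O5 are gone in the products.

Worth noting for later: the varied group sits directly on a reacting atom. That atom is C9, one end of the new C4-C9 bond.

Each product is a five-membered ring running O5, N6, C4, C9, C2. The ring keeps the cyano group on C4 and the methyl group on C2. The cyano member's product therefore has cyano groups on the neighbouring ring atoms C4 and C9, and the hydroxymethyl member's product has a cyano group on C4 and the hydroxymethyl group on C9.

Gaps of 1.0 kcal/mol or less are left uncalled; the energies at both levels rest on the geometries optimised at B3LYP-D3(BJ)/def2-SVP; both members' barriers are counted from the separated molecules; all barriers here are electronic energies in the gas phase.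

At B3LYP/def2-SVP the barrier is 14.5 kcal/mol for the hydroxymethyl member and 18.6 kcal/mol for the cyano member: the two lie 4.1 kcal/mol apart, and the hydroxymethyl member has the lower barrier.

At B3LYP-D3(BJ)/def2-SVP one finds a barrier of 7.5 kcal/mol for the hydroxymethyl member and of 12.2 kcal/mol for the cyano member; between the two lies a gap of 4.7 kcal/mol, the hydroxymethyl member being the lower.

With the change of level the hydroxymethyl member's barrier moves by -7.0 kcal/mol and the cyano member's by -6.4 kcal/mol; the gap between the two, counted as the cyano member's barrier less the hydroxymethyl member's, changes from +4.1 kcal/mol to +4.7 kcal/mol, by 0.6 kcal/mol.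

Over 781 counted pairs, made of 884 reactions of this class, by size, the median move is 7.6 kcal/mol for a barrier and 0.5 kcal/mol for a gap, and eight gaps of ten move by 1.2 kcal/mol or less; counted over the 420 pairs whose gap is called at B3LYP/def2-SVP: the same order at B3LYP-D3(BJ)/def2-SVP in 353, the other order in 8, too close to call in 59; this pair is one of those counted.

Turning to a further pair of the class, the gap at B3LYP-D3(BJ)/def2-SVP is usually found within 1.2 kcal/mol of the gap at B3LYP/def2-SVP; a single barrier is another matter: its median move, 7.6 kcal/mol, is at least twice the gap's, 0.5 kcal/mol; what is counted is how the change of level carries through a pair, not the error of either level.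

Here the gap moves by 0.6 kcal/mol and so lies within the 1.2 kcal/mol that eight of ten keep; and the order stands: the lower barrier is the hydroxymethyl member's at B3LYP/def2-SVP and at B3LYP-D3(BJ)/def2-SVP.

How often such an estimate holds was counted on some computed cases of the class; for further cases it may hold less often.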